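`COc1ccc([C:3]#[N+:5][CH2-:2])cc1.FC(F)C[C:7]#[CH:8]>>COc1ccc([C:3]2=[N:5][CH2:2][CH:8]=[C:7]2CC(F)F)cc1`

`[CH:3]#[N+:5][CH2-:2].FC(F)C[C:7]#[CH:8]>>FC(F)C[C:7]1=[CH:8][CH2:2][N:5]=[CH:3]1`

Each of the two reactions drawn here, read from left to right, is a 1,3-dipolar cycloaddition of a nitrile ylide to an alkyne.

The 4-methoxyphenyl member and the hydrogen member start from the same alkyne and make the same bonds. The alkyne is terminal: C8 carries a hydrogen, and C7 carries a methylene that leads to a carbon bearing two fluorines. The other partner in each case is a nitrile ylide, a chain of three atoms: C3, then the positively charged N5, then C2, a methylene end with the negative charge.

Two bonds form in both reactions: C3-C7 and C2-C8. The ends of the ylide chain each take one carbon of the alkyne. No bond breaks as drawn, and no atom leaves. C7-C8, the triple bond of the alkyne, becomes a double bond, and the carbon-nitrogen triple bond of the ylide becomes a double bond too.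

The one group that is changed sits on C3, an atom that gains a bond. In the 4-methoxyphenyl member, C3 carries a benzene ring with a methoxy group at the para position. In the hydrogen member, C3 carries a hydrogen.

Each product is a neutral molecule with a five-membered ring that holds one nitrogen. Going round that ring, the atoms run C3, N5, C2, C8, C7. C2 is now a ring methylene, C8 keeps its hydrogen, and the fluorinated side chain stands on C7, the ring neighbour of C3.

A barrier means, for both members, the height above the separated molecules; no structure is optimised anew for the other kind of energy: geometries and harmonic frequencies are those of B3LYP-D3(BJ)/def2-SVP; the level and the medium stay the same throughout: B3LYP-D3(BJ)/def2-SVP, in the gas phase; which barrier is the lower is said only for gaps over 1.0 kcal/mol; the free energies are for 298.15 K, each molecule taken as an ideal gas at 1 atm; from two separated molecules a barrier in free energy also counts the free motion that is lost when the two move as one at the saddle point, which the electronic energy leaves out.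

In electronic energy the calculation gives 4.6 kcal/mol for the 4-methoxyphenyl member and 6.1 kcal/mol for the hydrogen member; the gap is 1.5 kcal/mol, and the lower barrier is the 4-methoxyphenyl member's.

The 4-methoxyphenyl member's barrier stands at 17.3 kcal/mol and the hydrogen member's at 18.3 kcal/mol in free energy; at 1.0 kcal/mol apart the two are too close to call.

The barriers move by +12.7 kcal/mol for the 4-methoxyphenyl member and by +12.2 kcal/mol for the hydrogen member between electronic energy and free energy; taken as the hydrogen member's barrier less the 4-methoxyphenyl member's, the gap is +1.5 kcal/mol in electronic energy and +1.0 kcal/mol in free energy, a move of 0.5 kcal/mol.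

Across 136 counted pairs of 153 reactions in this class, barriers move by 12.6 kcal/mol in the median, gaps by 0.5 kcal/mol, each taken without its sign; in eight of ten pairs the gap moves by 1.1 kcal/mol at most; 99 of the pairs have a gap that is called in electronic energy: in free energy the order is kept in 86 of these, turned round in 1 and too close to call in 12; the count takes in this pair too.

Where a further pair of the class comes in, take the gap in electronic energy as the estimate of the gap in free energy, usually to within 1.1 kcal/mol; a barrier by itself moves by 12.6 kcal/mol in the median, at least twice as far as a gap (0.5 kcal/mol); the 1.1 kcal/mol comes from the spread of the gaps' moves and says nothing of the error of the harmonic treatment.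

Worked on this pair: a move of 0.5 kcal/mol, within the allowance of 1.1 kcal/mol; the 4-methoxyphenyl member has the lower barrier in electronic energy; in free energy the two are too close to call.

How often such an estimate holds was counted on some computed cases of the class; for further cases it may hold less often.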